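Student: How long does a molecule like `[CH-:4]=[N+:7]=[C:8]([CH3:9])C(N)=C=O` last before the hydrogen shift turns it into `C=NC(=C)C(N)=C=O`?

Tutor: Begin with the bonds. C9-H9 breaks and C4-H9 forms: the hydrogen H9 leaves the methyl carbon C9 and ends on the terminal carbon C4, which carries the formal negative charge in the starting structure. In the drawings C8-C9 rises to a double bond and C8-N7 drops to a single bond. With labels the whole change reads `NC(=C=O)[C:8](=[N+:7]=[CH-:4])[CH3:9]>>NC(=C=O)[C:8]([N:7]=[CH2:4])=[CH2:9]`. At the transition state the reacting atoms H9, C4, N7, C8 and C9 form a ring of five atoms.

Two things are open. How high is the barrier to this shift? And what does that height come to in time?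

A convention has to be fixed at this point: unless something else is named, an energy here is a free energy (low modes after Grimme, 1 M) at ωB97M-V/def2-TZVP on geometries from B3LYP-D3(BJ)/def2-SVP in the gas phase, and a barrier is counted from the minimum at the reactant end of the path. For the shift of H9 the calculation finds a barrier of 26.3 kcal/mol in free energy (low modes after Grimme, 1 M) above the minimum at the reactant end of the path at ωB97M-V/def2-TZVP//B3LYP-D3(BJ)/def2-SVP in the gas phase.

Now the two quantities. A rate constant here is what transition state theory gives for such a barrier at one temperature, for the gas phase. A half-life is the time after which half of the starting molecules are left at that rate constant.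

The coldest of the three temperatures comes with an Eyring rate constant of 3.1 x 10^-7 s-1 at 298.15 K (25 °C), from the free energy (low modes after Grimme, 1 M) barrier carried to that temperature, which yields a half-life of 25.9 d at 298.15 K (25 °C), from the free energy (low modes after Grimme, 1 M) barrier carried to that temperature. That is a time measured in weeks. The middle temperature has an Eyring rate constant of 2.5 x 10^-4 s-1 at 353 K (80 °C), from the free energy (low modes after Grimme, 1 M) barrier carried to that temperature and a half-life of 45.8 min at 353 K (80 °C), from the free energy (low modes after Grimme, 1 M) barrier carried to that temperature. That is within a working day. The hottest temperature has an Eyring rate constant of 1.0 x 10^-2 s-1 at 393 K (120 °C), from the free energy (low modes after Grimme, 1 M) barrier carried to that temperature and a half-life of 66.5 s at 393 K (120 °C), from the free energy (low modes after Grimme, 1 M) barrier carried to that temperature. The same treatment also gives a temperature of 77 °C at which the half-life comes to one hour.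

Take all these times with one caution. None of these times is sharper than the barrier behind it, and a barrier at this level may be off by 3 to 5 kcal/mol, which at room temperature is a factor of about 160 to 4,600 in rate.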